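How high is the barrier of this step, and on what does its number depend?

In `C[Si](C)(C)/[CH:1]=[CH:8]\[CH:7]=[CH2:6].FC[CH:4]=[O:5]>>C[Si](C)(C)[C@@H:1]1[CH:8]=[CH:7][CH2:6][C@H:4](CF)[O:5]1`, a trimethylsilyl group sits on C1, one end of the diene, and a fluoromethyl group sits on C4, the carbonyl carbon of the aldehyde, while the other diene end, C6, is a bare methylene. As drawn, from left to right, this step is a hetero-Diels-Alder reaction of a diene with a heterodienophile. Two bonds form, C6-C4 and C1-O5, and a ring of six atoms closes that holds O5. C7-C8 rises to a double bond, while C8-C1, C6-C7 and C4-O5 each drop to a single bond. The transition state is the exo one, with the reacting atoms in a ring of six atoms.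

From the structures one would expect a barrier above that of an all-carbon partner. The forecaster reasoned that the strong carbon-oxygen pi bond would make the approach costly. It reasoned that the oxygen lone pairs would add repulsion. The forecaster thought that an aldehyde without a catalyst would be only modestly activated. For the energy of reaction, one would expect two sigma bonds in place of two pi bonds to release energy. The forecaster judged that the release should be smaller than for a carbocyclic ring. It thought that the inward silyl group would trim the release further.

For every energy below, unless the sentence names something else, read every energy as electronic energy at ωB97M-V/def2-TZVP on geometries from B3LYP-D3(BJ)/def2-SVP in the gas phase and every barrier as measured from the separated molecules. The answer to the question begins with a barrier that comes to 26.7 kcal/mol above the separated molecules, in electronic energy at ωB97M-V/def2-TZVP//B3LYP-D3(BJ)/def2-SVP in the gas phase. The blind forecast of 26.0 kcal/mol for the barrier in electronic energy above the separated molecules at ωB97M-V/def2-TZVP//B3LYP-D3(BJ)/def2-SVP in the gas phase was 0.7 kcal/mol too low, which counts as a hit.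

The number depends first on where the count starts. A second starting point yields a barrier that comes to 27.9 kcal/mol above the complex of the two partners, in electronic energy at ωB97M-V/def2-TZVP//B3LYP-D3(BJ)/def2-SVP in the gas phase. Counted from the complex of the two partners the barrier in electronic energy at B3LYP-D3(BJ)/def2-SVP in the gas phase is 4.4 kcal/mol higher than counted from the separated molecules. One caution: in a basis of this size each partner borrows the other's basis functions once the two are close, which lowers the complex and the transition state by a few kcal/mol against the separated molecules (basis-set superposition).

The next thing to vary is the level of theory, with the geometries left as they are. With the saddle point and the minima on both sides kept as optimised at B3LYP-D3(BJ)/def2-SVP, the barrier in electronic energy above the separated molecules in the gas phase comes to 19.7 kcal/mol at B3LYP-D3(BJ)/def2-SVP, 21.9 kcal/mol at M06-2X/6-31G(d), 26.5 kcal/mol at M06-2X/def2-TZVP, 28.7 kcal/mol at ωB97X-D/def2-TZVP and 26.7 kcal/mol at ωB97M-V/def2-TZVP. Each shift can also be read against the level that supplied the geometries. Set against B3LYP-D3(BJ)/def2-SVP, M06-2X/6-31G(d)//B3LYP-D3(BJ)/def2-SVP raises the barrier, counted from the separated molecules, by 2.2 kcal/mol; both barriers are in electronic energy in the gas phase. For the same functional in its other basis set, set against B3LYP-D3(BJ)/def2-SVP, M06-2X/def2-TZVP//B3LYP-D3(BJ)/def2-SVP raises the barrier, counted from the separated molecules, by 6.8 kcal/mol; both barriers are in electronic energy in the gas phase. In the third comparison, set against B3LYP-D3(BJ)/def2-SVP, ωB97X-D/def2-TZVP//B3LYP-D3(BJ)/def2-SVP raises the barrier, counted from the separated molecules, by 9.0 kcal/mol; both barriers are in electronic energy in the gas phase.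

Continuum models of the surrounding medium come last. Going from the gas phase to a conductor-like polarizable continuum model of acetonitrile at B3LYP-D3(BJ)/def2-SVP, in electronic energy, raises the barrier, counted from the separated molecules, by 2.0 kcal/mol, while going from the gas phase to the SMD (solvation model based on density) continuum model of acetonitrile at B3LYP-D3(BJ)/def2-SVP, in electronic energy, raises the barrier, counted from the separated molecules, by 1.4 kcal/mol. For the other solvent, going from the gas phase to a conductor-like polarizable continuum model of toluene at B3LYP-D3(BJ)/def2-SVP, in electronic energy, raises the barrier, counted from the separated molecules, by 1.1 kcal/mol, while going from the gas phase to the SMD (solvation model based on density) continuum model of toluene at B3LYP-D3(BJ)/def2-SVP, in electronic energy, moves the barrier, counted from the separated molecules, by 0.7 kcal/mol: the two values count as about the same.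

What remains is where the step leads. The step delivers a reaction energy that comes to -29.8 kcal/mol between the separate, relaxed molecules of the two sides, in electronic energy at ωB97M-V/def2-TZVP//B3LYP-D3(BJ)/def2-SVP in the gas phase. The blind forecast of -16.0 kcal/mol for the reaction energy in electronic energy between the separate, relaxed molecules of the two sides at ωB97M-V/def2-TZVP//B3LYP-D3(BJ)/def2-SVP in the gas phase was 13.8 kcal/mol too high. The path spans a reaction energy that comes to -28.6 kcal/mol between the minima at the two ends of the path, in electronic energy at ωB97M-V/def2-TZVP//B3LYP-D3(BJ)/def2-SVP in the gas phase. The calculation also records a reaction energy that comes to -25.8 kcal/mol between the minima at the two ends of the path, in electronic energy at B3LYP-D3(BJ)/def2-SVP in the gas phase.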